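`CC(C)(C)[C:9]#[N+:6][CH2-:7].CC(=O)[C:8]#[CH:2]`

Which bonds get made and which get broken here, going by atoms C9, C8, C7 and C2: `CC(C)(C)[C:9]#[N+:6][CH2-:7].CC(=O)[C:8]#[CH:2]>>CC(=O)[C:8]1=[CH:2][CH2:7][N:6]=[C:9]1C(C)(C)C`. The step drawn here, read from left to right, is a 1,3-dipolar cycloaddition of a nitrile ylide to an alkyne.

Two bonds form, C9-C8 and C7-C2, and each joins an atom of one molecule to an atom of the other. Nothing is drawn as breaking: no atom leaves, and every atom of both reactants ends up in the one product. On the left stands the ylide, with a tert-butyl group on C9, a triple bond from C9 to N6, and a single bond from N6 to the methylene carbon C7. N6 carries the formal plus charge, C7 the formal minus charge. Its partner is a terminal alkyne: C2 bears one hydrogen, C8 bears an acetyl group, and C8-C2 is the triple bond. On the right stands a single neutral molecule with a five-membered ring made of C8, C2, C7, N6 and C9. In that ring, C8-C2 is a double bond, N6 has a double bond to C9 and a single bond to C7, and C7 is a methylene carbon with no formal charge.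

A reaction energy is the difference between the separate, relaxed molecules of the two sides; one set of geometries, optimised at B3LYP-D3(BJ)/def2-SVP, serves both levels; the comparison is of electronic energies in the gas phase. From M06-2X/def2-TZVP to ωB97M-V/def2-TZVP this step's reaction energy goes from -93.8 kcal/mol to -98.4 kcal/mol, a shift of -4.6 kcal/mol. Over 296 counted steps of this class, the median shift is -4.8 kcal/mol, with eight of ten between -5.7 kcal/mol and -4.2 kcal/mol; among those counted, this step lies inside that span. Given a further step of the class, take 4.8 kcal/mol off its reaction energy at M06-2X/def2-TZVP to estimate the one at ωB97M-V/def2-TZVP, allowing 0.9 kcal/mol, as far as that span reaches from the median; the margin tells how well the one level can stand in for the other in this class, not how accurate either is. This step by the rule: -93.8 kcal/mol less 4.8 kcal/mol comes to -98.6 kcal/mol; at ωB97M-V/def2-TZVP the calculation gives -98.4 kcal/mol, a gap of 0.2 kcal/mol, inside the margin.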